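`CC[C:1](=[O:2])[CH-:7][N+:5]#[C:4]C1CCCC1`

An ethyl group sits on the carbonyl carbon C1 and a cyclopentyl group on C4 in the step `CC[C:1](=[O:2])[CH-:7][N+:5]#[C:4]C1CCCC1>>CC[c:1]1[o:2][c:4](C2CCCC2)[n:5][cH:7]1`. As drawn, from left to right, this step is a ring closure of a C-acyl nitrile ylide to an oxazole. The reactant is an open chain of five heavy atoms: O2 is double-bonded to C1, C1 is joined to C7, C7 to N5, and N5 to C4 by a triple bond. C7 bears one hydrogen and the formal negative charge, and N5 bears the formal positive charge. O2 and C4 are the two ends of this chain. The new bond C4-O2 forms and closes a five-membered ring of O2, C1, C7, N5 and C4, and the product is neutral, with no formal charges. In the drawn product, C1-O2 drops to a single bond, C7-C1 rises to a double bond, and the triple bond C4-N5 drops to a double bond. C1 now bears the ethyl group, O2 and C7, while C4 bears the cyclopentyl group, O2 and N5. Both barriers are electronic energies in the gas phase, counted from the reactant at its lowest located minimum, on geometries from B3LYP-D3(BJ)/def2-SVP. From M06-2X/def2-TZVP to ωB97M-V/def2-TZVP this step's barrier goes from 2.1 kcal/mol to 0.8 kcal/mol: by -1.3 kcal/mol. For that change the class's median is -1.9 kcal/mol over 53 steps computed alike; eight of ten lie between -3.2 kcal/mol and -1.3 kcal/mol; this step lies at the upper edge of that span. On a next step computed alike the M06-2X/def2-TZVP barrier and the class's median together estimate the barrier that ωB97M-V/def2-TZVP would give, allowance 1.3 kcal/mol: the sum lay that near in eight of ten or more of the steps counted. With nothing added this step's barriers at M06-2X/def2-TZVP and at ωB97M-V/def2-TZVP lie 1.3 kcal/mol apart; adding the median gives 0.2 kcal/mol and leaves 0.6 kcal/mol: within the allowance. This step does not belong to the 53 steps counted.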